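In `[CH:5]#[N+:8][NH-:9].CC(C)OC[C:7]#[CH:3]>>CC(C)OC[c:7]1[cH:5][n:8][nH:9][cH:3]1` the bonds to be made are C5-C7 and N9-C3, and none has to be broken outright. What does the drawing give to start from? C5 carries a hydrogen and is triply bonded to N8, and N8 is bonded to N9, which carries a hydrogen of its own. C7 and C3 are the two ends of the other triple bond, and C7 bears the methylene group with the isopropoxy group behind it. N8-N9, C5-N8 and C7-C3 are all still there on the right, as bonds of a five-membered ring. As drawn, from left to right, this step is a 1,3-dipolar cycloaddition of a nitrile imine to an alkyne.

A barrier means nothing until one asks where it was obtained. The saddle point, at which the reacting atoms form a ring of five atoms, and the minima on both sides were optimised at B3LYP-D3(BJ)/def2-SVP. The other two levels are single points on those geometries. Three things are open. How high is the saddle point at the level of the geometry? What do the other levels say of it? And how wide are the gaps between the values? Here the level is B3LYP-D3(BJ)/def2-SVP in the gas phase, energies are told in electronic energy and a barrier is measured from the separated molecules, save where something else is named.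

For the saddle point the calculation finds a barrier of 3.9 kcal/mol at B3LYP-D3(BJ)/def2-SVP in the gas phase, in electronic energy, above the separated molecules. What does a level give that carries no dispersion term? On these structures it gives a barrier of 9.8 kcal/mol at B3LYP/def2-SVP//B3LYP-D3(BJ)/def2-SVP in the gas phase, in electronic energy, above the separated molecules. The remaining level comes out with a barrier of 3.2 kcal/mol at PBE0-D3(BJ)/def2-SVP//B3LYP-D3(BJ)/def2-SVP in the gas phase, in electronic energy, above the separated molecules.

How much energy lies between the two sides of the drawing? Taken level by level, the account opens with a reaction energy of -110.7 kcal/mol at B3LYP-D3(BJ)/def2-SVP in the gas phase, in electronic energy, between the separate, relaxed molecules of the two sides. Next stands a reaction energy of -105.6 kcal/mol at B3LYP/def2-SVP//B3LYP-D3(BJ)/def2-SVP in the gas phase, in electronic energy, between the separate, relaxed molecules of the two sides. The third entry is a reaction energy of -121.9 kcal/mol at PBE0-D3(BJ)/def2-SVP//B3LYP-D3(BJ)/def2-SVP in the gas phase, in electronic energy, between the separate, relaxed molecules of the two sides.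

One question is left: what separates each barrier from the one at the level of the geometry? At B3LYP-D3(BJ)/def2-SVP, in electronic energy, the D3(BJ) dispersion term lowers the barrier, counted from the separated molecules, by 5.9 kcal/mol. Set against B3LYP-D3(BJ)/def2-SVP, PBE0-D3(BJ)/def2-SVP//B3LYP-D3(BJ)/def2-SVP moves the barrier, counted from the separated molecules, by 0.7 kcal/mol: the two values count as about the same; both barriers are in electronic energy in the gas phase.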